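Which bonds have to be made and broken in `Clc1cccc(/[N:1]=[CH:4]/[O:2][c:6]2ccccc2)c1>>Clc1cccc([N:1]([CH:4]=[O:2])[c:6]2ccccc2)c1`? The bond C6-N1 has to form, and the bond C6-O2 has to break.

As drawn, from left to right, this step is a Chapman rearrangement.

What is the reactant? The molecule `Clc1cccc(/[N:1]=[CH:4]/[O:2][c:6]2ccccc2)c1` is an aryl formimidate, neutral as drawn, with no formal charge on any atom. Its chain of reacting atoms runs N1, C4, O2, C6. The central carbon C4 carries one hydrogen, a double bond to N1 and a single bond to O2.

What sits at the two ends of that chain? O2 bears an unsubstituted phenyl ring, joined through the ring carbon C6. N1 bears another benzene ring, and this one carries a chlorine atom meta to N1.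

Which further bonds change? C4-N1 drops to a single bond, and O2-C4 rises to a double bond. The phenyl ring passes as a whole from O2 to N1, with C6 remaining a member of that ring.

Which parts stay as they are? The hydrogen stays on C4. The chlorinated ring stays attached to N1, and its chlorine keeps its place on the ring. The reactant and the product are isomers, with the same atoms on each side of the arrow.

What is new in the product? The molecule `[O:2]=[CH:4][N:1]([c:6]1ccccc1)c1cccc(Cl)c1` is a tertiary formamide: C4 now bears a carbonyl oxygen, O2, and N1 now bears two aryl rings as well as the formyl carbon.

Both barriers are electronic energies in the gas phase, counted from the reactant at its lowest located minimum, on geometries from B3LYP-D3(BJ)/def2-SVP. At B3LYP-D3(BJ)/def2-SVP this step's barrier is 44.9 kcal/mol, at ωB97M-V/def2-TZVP 45.4 kcal/mol: a move by +0.5 kcal/mol. Eight of ten of the 102 steps of its class computed alike show a move between -0.8 kcal/mol and +1.2 kcal/mol, with a median of +0.3 kcal/mol: this step lies inside that span. A small median move, +0.3 kcal/mol: on a next step of this class computed alike allow for 1.1 kcal/mol around the barrier at B3LYP-D3(BJ)/def2-SVP with the median added: so near the sum came to the barrier at ωB97M-V/def2-TZVP in eight of ten or more of these steps. For this step the sum is 45.2 kcal/mol and the barrier at ωB97M-V/def2-TZVP 45.4 kcal/mol: 0.2 kcal/mol apart, within the allowance.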